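`CO[C:7](=[CH2:3])/[CH:2]=[CH:6]/COC/[CH:8]=[CH:9]/F`

Notes to self, groups first. C7 carries a methoxy group and C9 carries a fluorine. C3 is a bare methylene end, double-bonded to C7. C6 and C8 are joined by a tether of three atoms: a methylene, the ether oxygen, a second methylene.

The step as drawn: `CO[C:7](=[CH2:3])/[CH:2]=[CH:6]/COC/[CH:8]=[CH:9]/F>>CO[C:7]1=[CH:2][C@@H:6]2COC[C@@H:8]2[C@@H:9](F)[CH2:3]1`

As drawn, from left to right, this step is an intramolecular Diels-Alder reaction.

Two bonds form, C3-C9 and C6-C8. C7-C2 rises to a double bond. C3-C7, C2-C6 and C9-C8 each drop to a single bond. The drawn product has a six-membered ring fused to a five-membered ring that holds the ether oxygen. The ring fusion at the saddle point is cis.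

What would one guess from the drawing alone? The forecaster reasoned that the short tether would hold C6 and C8 close. It expected C6-C8 to change before C3-C9. It expected one stage, with no intermediate along the path. For the barrier, the forecaster reasoned that the methoxy group should help somewhat and that the tether should remove much of the entropic cost. It thought that folding the tether and the poor electronic match of the fluorinated alkene should work against that. The forecaster expected the forming bonds to be still long at the transition state and the diene to be only partly distorted. It concluded that the transition state would be central.

Now the path, with two conventions to fix. First, the level is B3LYP-D3(BJ)/def2-SVP in the gas phase, the energies are given in electronic energy and a barrier is counted from the minimum at the reactant end of the path, unless something else is named. Second, the bond orders are of Wiberg's kind, in the IAO basis.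

Where does the transition state lie? 44% of the stretch of the path in which the bonds change lies before the transition state. Look at C3-C9 and C6-C8 there: once 44% of the stretch of the path in which the bonds change lies behind, the electronic energy at B3LYP-D3(BJ)/def2-SVP in the gas phase has come to 23.5 kcal/mol above the minimum at the reactant end of the path; C3-C9 measures 2.18 Å (bond order 0.39), C6-C8 measures 2.26 Å (0.33).

How high is the barrier? One figure is a barrier that comes to 29.1 kcal/mol in electronic energy above the minimum at the reactant end of the path at ωB97M-V/def2-TZVP//B3LYP-D3(BJ)/def2-SVP in the gas phase. Beside it stands a barrier that comes to 23.5 kcal/mol in electronic energy above the minimum at the reactant end of the path at B3LYP-D3(BJ)/def2-SVP in the gas phase. The blind forecast of 24.0 kcal/mol for the barrier in electronic energy above the minimum at the reactant end of the path at B3LYP-D3(BJ)/def2-SVP in the gas phase was 0.5 kcal/mol too high, which counts as a hit.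

Now the position of the saddle point. The blind forecast that the transition state would be central does not hold: at the transition state the two forming bonds stand, on average, at 36% of their change in bond order; under 40% counts as early and over 60% as late, so it is early; the per cent of the stretch measures something else, the place on the way.

On the sequence, the blind forecast that C6-C8 would change before C3-C9 along the path has the numbers leaning against it: they put C3-C9 ahead, though not by enough on every measure for a firm call.

The forecast that the path would run in one stage holds: the path has a single stage.

Then C3-C9 and C6-C8 once more: once 74% of the stretch of the path in which the bonds change lies behind, the electronic energy at B3LYP-D3(BJ)/def2-SVP in the gas phase has come to 5.7 kcal/mol above the minimum at the reactant end of the path; C3-C9 measures 1.84 Å (bond order 0.82), C6-C8 measures 1.98 Å (0.74).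

The path goes on beyond the point at 74% of that stretch: the energy there is still 43.7 kcal/mol above the minimum at the product end of the path. The step comes with a -38.0 kcal/mol reaction energy in electronic energy between the minima at the two ends of the path at B3LYP-D3(BJ)/def2-SVP in the gas phase.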